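`CC(C)[C:5]#[N+:9][C-:1](C)[CH:4]=[C:6](C)[CH3:2]>>CC(C)/[CH:5]=[N:9]/[C:1](C)=[CH:4]\[C:6](C)=[CH2:2]`

`C[C:6]([CH3:2])=[CH:4][C-:1](C)[N+:9]#[C:5]c1ccc(Br)cc1>>C[C:6](=[CH2:2])/[CH:4]=[C:1](C)\[N:9]=[CH:5]\c1ccc(Br)cc1`

One class holds both reactions shown: taken from left to right as drawn, either one is a [1,6] shift of hydrogen from a methyl group, cis to the dipole on the far carbon of the vinyl group, to the nitrile carbon of a C-vinyl nitrile ylide, giving a 2-azatriene.

Both reactions share one reacting chain of six heavy atoms, running from C5 through N9, C1, C4 and C6 to C2. On the left-hand side stands the nitrile ylide. C5 is triply bonded to N9, which bears a formal positive charge, and N9 is singly bonded to C1, which bears a formal negative charge and a methyl group. C1 is singly bonded to C4, and C4 is doubly bonded to C6. C6 bears a methyl group and also the methyl carbon C2, which holds H2. On the right-hand side stands the product, drawn with no formal charges. It has a new bond, H2-C5, and the bond H2-C2 is gone. C2-C6 rises to a double bond, C4-C1 rises to a double bond, and C6-C4 drops to a single bond. The triple bond between carbon and nitrogen is drawn as a double bond on the right-hand side. The one group that is changed is the group on C5: an isopropyl group in the isopropyl member and a 4-bromophenyl group in the 4-bromophenyl member. On the left-hand side it stands directly on C5, an atom of the triple bond. On the right-hand side it stands on the same atom, now beside H2. On both sides it lies at the opposite end of the chain from C2.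

A difference of 1.0 kcal/mol or less is too close to call; above that, the lower reaction energy is the more negative or less positive one; both reaction energies are defined alike: the difference between the reactant and the product, each at its lowest located minimum, with the left-hand side subtracted; in the solvent model no structure is relaxed again: reactants and products stand as optimised in the gas phase; the level B3LYP-D3(BJ)/def2-SVP and electronic energy are common to the four reaction energies.

Taken in the gas phase, the reaction energy is -22.6 kcal/mol in the isopropyl member's case and -25.2 kcal/mol in the 4-bromophenyl member's; the two differ by 2.6 kcal/mol, with the 4-bromophenyl member the lower.

The reaction energies in a conductor-like polarizable continuum model of toluene are -22.5 kcal/mol (the isopropyl member) and -24.9 kcal/mol (the 4-bromophenyl member), so that the 4-bromophenyl member lies 2.4 kcal/mol lower.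

Subtracting the isopropyl member's reaction energy from the 4-bromophenyl member's gives the energy of a formal exchange: the 4-bromophenyl member's reaction forwards, the isopropyl member's backwards.

From the gas phase to the conductor-like model of toluene, +0.1 kcal/mol is the shift of the isopropyl member's reaction energy and +0.3 kcal/mol that of the 4-bromophenyl member's; the difference reads -2.6 kcal/mol in the gas phase and -2.4 kcal/mol in the conductor-like model of toluene and so changes by 0.2 kcal/mol.

For 123 counted pairs from 113 reactions of the class, signs aside, the median is 0.2 kcal/mol for a reaction energy's shift and 0.2 kcal/mol for a difference's change, and 0.3 kcal/mol bounds the change in eight pairs out of ten; for the 88 pairs that can be ranked in the gas phase, the ranking in the conductor-like model of toluene is the same in 82, reversed in none and too close to call in 6; this pair is one of the pairs counted for the class.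

If a further pair from the class is to be judged, estimate the difference in the conductor-like model of toluene by the one in the gas phase; eight times out of ten the two lie within 0.3 kcal/mol; in 82 of the 88 ranked pairs the lower member stays the same; in this class one reaction energy alone shifts no more than a difference changes: 0.2 kcal/mol against 0.2 kcal/mol in the median; the 0.3 kcal/mol reflects how the differences scatter, not how accurate the continuum model is.

This pair's own difference changes by 0.2 kcal/mol between the two settings, within the rule's 0.3 kcal/mol; in the gas phase as in the conductor-like model of toluene, the lower reaction energy belongs to the 4-bromophenyl member.

How often such an estimate holds was counted on some computed cases of the class; for further cases it may hold less often.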